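`C[C:8]1=[C:7](C=O)[C@H:2]2CC[C@@H:1]1[C:5]2=[O:3]>>C[C:8]1=[CH:1]CC[CH:2]=[C:7]1C=O.[C-:5]#[O+:3]`

`C[C:8]1=[C:7](c2cccc(F)c2)[C@@H:2]2CC[C@H:1]1[C:5]2=[O:3]>>C[C:8]1=[CH:1]CC[CH:2]=[C:7]1c1cccc(F)c1.[C-:5]#[O+:3]`

Each of the two reactions drawn here, read from left to right, is a cheletropic loss of carbon monoxide from a cyclic ketone to a diene.

What stays the same in the formyl member and the 3-fluorophenyl member is the bridged bicyclic ketone frame and the set of bonds that change in it. The frame holds seven carbon atoms. C1 and C2 are its bridgeheads, and three bridges join them: the ketone carbon C5, which bears O3; the pair C7 and C8, joined by a double bond; and two methylene groups. C8 carries a methyl group in both members.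

In each reaction C2-C5 breaks and C1-C5 breaks, in the same step, and C5 departs with O3. C5-O3, a double bond in the ketone, is the triple bond of carbon monoxide in the products. C7-C8 drops to a single bond. C2-C7 rises to a double bond, and C8-C1 rises to a double bond.

The one group that is changed stands on C7: a formyl group in the formyl member, a 3-fluorophenyl group in the 3-fluorophenyl member. C7 is an end of neither breaking bond. It is bonded directly to C2, which is an end of C2-C5, and it is itself an end of C2-C7 and of C7-C8.

The products of each reaction are carbon monoxide and a diene built on a six-membered carbon ring. The two methylene groups stay in that ring, and the changed group stands on the diene at C7.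

The kind of energy and the medium stay the same throughout: electronic energy, in the gas phase; both members' barriers are counted from the reactant at its lowest located minimum; the geometries come from B3LYP-D3(BJ)/def2-SVP for both levels; no lower barrier is named where the two lie within 1.0 kcal/mol.

The formyl member comes to a barrier of 34.3 kcal/mol at B3LYP-D3(BJ)/def2-SVP, the 3-fluorophenyl member to one of 36.5 kcal/mol; the formyl member's is the lower by 2.2 kcal/mol.

At ωB97M-V/def2-TZVP one finds a barrier of 38.0 kcal/mol for the formyl member and of 39.3 kcal/mol for the 3-fluorophenyl member; the gap is 1.3 kcal/mol, and the lower barrier is the formyl member's.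

Set against B3LYP-D3(BJ)/def2-SVP, ωB97M-V/def2-TZVP moves the formyl member's barrier by +3.7 kcal/mol and the 3-fluorophenyl member's by +2.8 kcal/mol; taken as the 3-fluorophenyl member's barrier less the formyl member's, the gap is +2.2 kcal/mol at B3LYP-D3(BJ)/def2-SVP and +1.3 kcal/mol at ωB97M-V/def2-TZVP, a move of 0.9 kcal/mol.

Taking the counted pairs of the class together, 320 pairs of 264 reactions, a single barrier moves by a median of 2.5 kcal/mol, the gap of a pair by a median of 0.4 kcal/mol, signs left aside; eight of ten gaps stay within 0.8 kcal/mol; the order that is called at B3LYP-D3(BJ)/def2-SVP, in 131 pairs, stands at ωB97M-V/def2-TZVP in 107, is turned round in none and is too close to call in 24; the class's count takes in this pair too.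

With a further pair of the class in view, the gap at B3LYP-D3(BJ)/def2-SVP stands for the gap at ωB97M-V/def2-TZVP, give or take 0.8 kcal/mol in eight cases of ten; a single barrier is another matter: its median move, 2.5 kcal/mol, is at least twice the gap's, 0.4 kcal/mol; what is counted is what the change of level does to a pair's gap, not the error of either level.

The gap of this pair moves by 0.9 kcal/mol, which lies beyond the 0.8 kcal/mol that covers eight cases of ten; the pair's order holds: the formyl member has the lower barrier at B3LYP-D3(BJ)/def2-SVP and at ωB97M-V/def2-TZVP.

How often such an estimate holds was counted on some computed cases of the class; for further cases it may hold less often.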